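I begin with the drawing: `FC(F)(F)c1cccc2c1n[cH:9][c:3](-[c:4]1[n:7]nc(S)[n:8]1[CH2:2]c1ccccc1)[c:6]2N1CCN(C2CCCCC2)C[CH2:5]1`. I start at the far end, at the trifluoromethyl group on the benzo ring of a quinoline. The carbon bearing it sits beside the ring junction, and from there I step to the ring nitrogen. Next comes C9, which carries H9. Then I reach C3. Its other ring neighbour, C6, holds a piperazine through nitrogen, and H5 sits on a piperazine ring carbon. The far nitrogen of that piperazine carries a cyclohexyl ring. From C3 a single bond leads to C4 of a triazole. That triazole has a thiol on its far carbon and a benzyl group on N8, with H2 on the benzyl methylene. I have found the moving part. No bond forms or breaks: this is a biaryl-type turn through the plane. The quinoline and the triazole swing about C3-C4. The structures and energies rest on a neural network potential, OrbMol v2. Of the four atoms beside the axis, C6 bears a nitrogen substituent, C9 bears a hydrogen, N8 bears a methylene carbon and N7 is bare.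

Which atoms meet during the turn? How far do the rings stand from one plane at each end? Does the axis stretch at the top? Does an angle at C4 open? What does the turn cost?

In the flat form C6 lines up with N7, and C9 with N8. At the transition state the twist about C3-C4 comes to 2°; it is about 75° before the turn and about 65° after the turn. At the transition state the torsion C6-C3-C4-N8 comes to 176°. Where C6 passes N7, the nearest approach is H5···N7 at 2.54 Å. Where C9 passes N8, H9···H2 closes to 1.91 Å in the transition structure. C3-C4 is 1.48 Å in the transition state, against 1.47 Å before the turn and 1.47 Å after the turn. The angle C3-C4-N8 reads 128° at the transition state, against 121° before the turn and 123° after the turn. The potential mimics ωB97M-V with def2-TZVPD. Now I read the energies. Gas-phase electronic energy is meant, counted from the first minimum. The path climbs to a saddle point 14.5 kcal/mol above the start. The barrier is that of a single starting conformer. The profile also holds a barrier of 12.2 kcal/mol for the way back. The second minimum sits 2.3 kcal/mol above the first. A second flat form, C6 beside N8, was left out.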